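Bonds to make and break in `C[C:2]1(C)[CH:7]=[C:5](c2ncco2)[CH:1]=[CH:4][S:6]1>>C[C:2](C)=[CH:7]/[C:5](c1ncco1)=[CH:1]\[CH:4]=[S:6]`: one to break, S6-C2, and zero to make. As drawn, from left to right, this step is a six-electron ring opening of a 2H-thiopyran, in which the bond from sulfur to the saturated ring carbon breaks, to an open-chain thiocarbonyl compound with a cis middle double bond. The reactant `C[C:2]1(C)[CH:7]=[C:5](c2ncco2)[CH:1]=[CH:4][S:6]1` is a six-membered ring of S6, C2, C7, C5, C1 and C4. C2 is the saturated ring carbon: it is bonded to S6 and C7 and carries two methyl groups. The two ring double bonds are C7-C5 and C1-C4, joined through the single bond C5-C1. C5 carries an oxazole ring, attached through the oxazole carbon that lies between nitrogen and oxygen. C7, C1 and C4 each carry one hydrogen, and S6 has only its two ring neighbours, C2 and C4. As S6-C2 breaks, C7-C5 drops to a single bond and C1-C4 drops to a single bond. C2-C7 rises to a double bond, C5-C1 rises to a double bond, and S6-C4 rises to a double bond. In the product `C[C:2](C)=[CH:7]/[C:5](c1ncco1)=[CH:1]\[CH:4]=[S:6]`, S6 is a terminal sulfur bonded to C4 alone, C2 is an alkene carbon bearing both methyl groups, and C5-C1 is the middle double bond. Geometries from B3LYP-D3(BJ)/def2-SVP; on them electronic energies in the gas phase, barriers from the reactant at its lowest located minimum. This step's barrier reads 22.4 kcal/mol at B3LYP/def2-SVP and 22.5 kcal/mol at B3LYP-D3(BJ)/def2-SVP, a move by +0.1 kcal/mol. The median move among 290 steps of its class computed alike is +0.1 kcal/mol; eight of ten are found in the span from -0.1 kcal/mol to +0.5 kcal/mol: this step lies inside that span. The class's median move, +0.1 kcal/mol, is slight, and the allowance is what counts; take what B3LYP/def2-SVP gives for the barrier of a next step computed alike, add the class's median, and the result estimates the B3LYP-D3(BJ)/def2-SVP barrier within an allowance of 0.4 kcal/mol: among the steps counted the allowance covered eight of ten or more. If nothing is added, this step's barrier at B3LYP/def2-SVP is 0.1 kcal/mol off the one at B3LYP-D3(BJ)/def2-SVP; the class's median added gives a sum of 22.5 kcal/mol, 0.0 kcal/mol away: within the allowance. This step is itself among the 290 steps counted. With the geometries unchanged, a better level, ωB97M-V/def2-TZVP, gives this step a barrier of 31.4 kcal/mol.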